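Let us look at what sits on the reacting atoms. On the board we have `Br[C:5]([CH:9]=[CH2:4])=[CH2:8].C[Si](C)(C)C[CH:3]=[O:1]>>C[Si](C)(C)C[C@H:3]1[CH2:8][C:5](Br)=[CH:9][CH2:4][O:1]1`

The bromine sits on C5, which stands between the methylene end C8 and C9, and C9 carries the other methylene end, C4. In the other molecule C3 is the carbonyl carbon, double-bonded to O1; it bears one hydrogen and a methylene group that carries the trimethylsilyl group.

Two bonds form: C8-C3 and C4-O1. C5-C9 rises to a double bond. C8-C5 drops to a single bond, C9-C4 drops to a single bond, and C3-O1 drops to a single bond. The product is a ring of six atoms as drawn, with O1 between C3 and C4, and the bromine stays on C5. As drawn, from left to right, this step is a hetero-Diels-Alder reaction of a diene with a heterodienophile.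

At the saddle point the reacting atoms form a ring of six atoms, and its shape is endo. We take the saddle point and the minima on both sides as optimised at B3LYP-D3(BJ)/def2-SVP; every other level is a single point on those geometries.

So we have questions to put. How high does this saddle point stand above the two molecules? How far does that number differ when we keep these geometries and change the level? And what becomes of the reaction energy?

For all that comes, energies are given in electronic energy at B3LYP-D3(BJ)/def2-SVP in the gas phase and a barrier is counted from the separated molecules, unless something else is named.

We begin with the shifts, taking the other levels one at a time. From B3LYP-D3(BJ)/def2-SVP to B3LYP-D3(BJ)/def2-TZVP//B3LYP-D3(BJ)/def2-SVP the barrier, counted from the separated molecules, rises by 4.6 kcal/mol; both barriers are in electronic energy in the gas phase. Next on the board, from B3LYP-D3(BJ)/def2-SVP to PBE0-D3(BJ)/def2-TZVP//B3LYP-D3(BJ)/def2-SVP the barrier, counted from the separated molecules, rises by 1.4 kcal/mol; both barriers are in electronic energy in the gas phase. Then, from B3LYP-D3(BJ)/def2-SVP to ωB97X-D/def2-SVP//B3LYP-D3(BJ)/def2-SVP the barrier, counted from the separated molecules, rises by 3.4 kcal/mol; both barriers are in electronic energy in the gas phase. For the last of the four, from B3LYP-D3(BJ)/def2-SVP to ωB97X-D/def2-TZVP//B3LYP-D3(BJ)/def2-SVP the barrier, counted from the separated molecules, rises by 7.4 kcal/mol; both barriers are in electronic energy in the gas phase.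

As for the barriers themselves, with the saddle point and the minima on both sides kept as optimised at B3LYP-D3(BJ)/def2-SVP, the barrier in electronic energy above the separated molecules in the gas phase comes to 20.4 kcal/mol at B3LYP-D3(BJ)/def2-SVP, 25.0 kcal/mol at B3LYP-D3(BJ)/def2-TZVP, 21.8 kcal/mol at PBE0-D3(BJ)/def2-TZVP, 23.8 kcal/mol at ωB97X-D/def2-SVP and 27.8 kcal/mol at ωB97X-D/def2-TZVP.

Now the reaction energies, taking the levels in the same order, from the separate molecules to the ring. The calculation assigns the step a -26.6 kcal/mol reaction energy at B3LYP-D3(BJ)/def2-SVP in the gas phase, in electronic energy, between the separate, relaxed molecules of the two sides. Next in our row stands a -18.8 kcal/mol reaction energy at B3LYP-D3(BJ)/def2-TZVP//B3LYP-D3(BJ)/def2-SVP in the gas phase, in electronic energy, between the separate, relaxed molecules of the two sides. After it we write a -28.8 kcal/mol reaction energy at PBE0-D3(BJ)/def2-TZVP//B3LYP-D3(BJ)/def2-SVP in the gas phase, in electronic energy, between the separate, relaxed molecules of the two sides, and then a -32.4 kcal/mol reaction energy at ωB97X-D/def2-SVP//B3LYP-D3(BJ)/def2-SVP in the gas phase, in electronic energy, between the separate, relaxed molecules of the two sides. The row closes with a -25.3 kcal/mol reaction energy at ωB97X-D/def2-TZVP//B3LYP-D3(BJ)/def2-SVP in the gas phase, in electronic energy, between the separate, relaxed molecules of the two sides.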